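The groups around the reacting atoms can be read straight off the drawing: `CC(=O)c1ccc([C:9]2=[C:8](C#N)[C@@H:7]3O[C@H:4]2[CH:6]=[CH:2]3)cc1>>CC(=O)c1ccc(-[c:9]2[c:8](C#N)[cH:7]o[cH:4]2)cc1.[CH:2]#[CH:6]`. On the left, the acetylphenyl group sits on C9 and the cyano group sits on C8, and these two carbons share a double bond. C9 is joined to C4 and C8 is joined to C7. C4 and C7 are the two carbons that hold the oxygen bridge. C2 and C6 share the other double bond and carry only hydrogen.

As drawn, from left to right, this step is a retro-Diels-Alder loss of an alkyne from a 7-oxanorbornadiene to a furan.

The two bonds that break are C7-C2 and C4-C6. C2 and C6 leave as `C#C`, and the ring with the oxygen stays behind as `CC(=O)c1ccc(-c2cocc2C#N)cc1`.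

The forecaster reasoned that the barrier would have to pay for two sigma bonds breaking at once. It thought that the acetylene would offer little stabilization at the transition state. It expected the emerging furan to lower the barrier. The forecaster judged the aryl ring with its acetyl group slightly more effective at stabilizing a stretched C7-C2 than the cyano group would be for a stretched C4-C6. C7-C2 should therefore run a little ahead of C4-C6. The transition state should sit roughly midway, and the path should pass through it in a single stage with no intermediate plateau.

Now for the path itself. Energies are given in electronic energy at B3LYP-D3(BJ)/def2-SVP in the gas phase, unless something else is named, and a barrier is counted from the minimum at the reactant end of the path. Charges are IAO charges and bond orders are Wiberg bond orders in the IAO basis.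

Start with the bonds C7-C2 and C4-C6: 24% into the stretch of the path in which the bonds change, the electronic energy at B3LYP-D3(BJ)/def2-SVP in the gas phase stands at 24.9 kcal/mol above the minimum at the reactant end of the path; C7-C2 is 1.85 Å long (bond order 0.77), C4-C6 is 1.89 Å long (0.75).

How high does the path go? The calculation finds a barrier in electronic energy above the minimum at the reactant end of the path at B3LYP-D3(BJ)/def2-SVP in the gas phase that comes to 39.9 kcal/mol, and beside it stands a barrier in electronic energy above the minimum at the reactant end of the path at ωB97M-V/def2-TZVP//B3LYP-D3(BJ)/def2-SVP in the gas phase that comes to 43.5 kcal/mol. On the height, the blind forecast of 36.0 kcal/mol for the barrier in electronic energy above the minimum at the reactant end of the path at B3LYP-D3(BJ)/def2-SVP in the gas phase lies 3.9 kcal/mol under the calculated value.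

Where does the transition state lie? The transition state lies at 53% of the stretch of the path in which the bonds change. The blind forecast that the transition state would be central does not hold: judged by how far the bond changes have come, the transition state is late.

Do C7-C2 and C4-C6 change together or one after the other? The forecast that C7-C2 would change before C4-C6 along the path does not hold: along the path C4-C6 and C7-C2 change together. In numbers, C7-C2 reaches half of its change at 47% of the stretch of the path in which the bonds change, and C4-C6 reaches half of its change at 45% of that stretch. As for the shape of the path, the blind forecast that the path would run in one stage holds: along the path the bonds change in one stage.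

Back at C7-C2 and C4-C6, 53% into the stretch of the path in which the bonds change, the electronic energy at B3LYP-D3(BJ)/def2-SVP in the gas phase stands at 39.9 kcal/mol above the minimum at the reactant end of the path; C7-C2 is 2.14 Å long (bond order 0.39), C4-C6 is 2.18 Å long (0.37).

At 53% of that stretch the path is not yet at its end: the energy there lies 24.7 kcal/mol above the minimum at the product end of the path. The step as a whole carries a reaction energy of 15.2 kcal/mol in electronic energy between the minima at the two ends of the path at B3LYP-D3(BJ)/def2-SVP in the gas phase.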